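Student: When someone quotes the barrier for this step, which number is meant, and how high is it?

Tutor: Start with the drawing: `C[C@H:2]([O:8][CH:1]=[CH2:6])[C:4]#[C:3]c1ccncc1>>C[CH:2]=[C:4]=[C:3](c1ccncc1)[CH2:6][CH:1]=[O:8]`. C2 carries a methyl group and a hydrogen, and it is bonded to the ether oxygen O8 and to the alkyne carbon C4. The other alkyne carbon, C3, bears the pyridine ring. O8 also holds the vinyl group, with C1 on the oxygen and the methylene end C6 beyond it. Reading the two sides against each other, C6-C3 forms and O8-C2 breaks. C1-O8 rises to a double bond, C2-C4 rises to a double bond, C3-C4 drops from a triple to a double bond, and C6-C1 drops to a single bond. The reacting atoms form a ring of six atoms at the transition state.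

The step drawn here, read from left to right, is a propargyl Claisen-type [3,3]-sigmatropic rearrangement to an allene.

In the computed transition state, the group on the carbon losing its bond to oxygen is pseudo-axial: seen along the breaking bond, it lies nearer than that carbon's hydrogen to the carbon beyond the oxygen; the pseudo-equatorial arrangement was not computed, so this barrier is that of the pseudo-axial arrangement alone and is not shown to be the reaction's lowest.

A forecaster reasoned that the main cost would be the partial breaking of the carbon-oxygen bond and the loss of alkyne conjugation. It expected the methyl group on C2 to stabilise partial positive character at that carbon. It expected the pyridyl ring on C3 to delocalise partial negative charge, and it thought the ring nitrogen would reinforce that role. The forecaster concluded that both groups would lower the barrier somewhat below that of an unsubstituted parent. For the overall energy, the forecaster reasoned that a carbonyl double bond and a new carbon-carbon single bond would replace a carbon-oxygen single bond and an enol ether double bond. It expected the allene to be less stable than the alkyne, and it expected the methyl and pyridyl groups to be less stabilised on the allene termini. It expected some conjugation of the allene with the ring in return. The forecaster concluded that the step should be clearly downhill, but that it should be less so than an ordinary allyl vinyl ether rearrangement.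

Now to your question about the number. Barriers are counted from the reactant at its lowest located minimum; unless something else is named they are given in electronic energy, in the gas phase, at ωB97M-V/def2-TZVP//B3LYP-D3(BJ)/def2-SVP. For this saddle point the calculation gives a barrier of 34.3 kcal/mol in electronic energy above the reactant at its lowest located minimum at ωB97M-V/def2-TZVP//B3LYP-D3(BJ)/def2-SVP in the gas phase. The blind forecast of 30.0 kcal/mol for the barrier in electronic energy above the reactant at its lowest located minimum at ωB97M-V/def2-TZVP//B3LYP-D3(BJ)/def2-SVP in the gas phase lies 4.3 kcal/mol under the calculated value.

A barrier also needs a zero. The minimum at the reactant end of the path is a second starting point. The same saddle point has a barrier of 31.9 kcal/mol in electronic energy above the minimum at the reactant end of the path at ωB97M-V/def2-TZVP//B3LYP-D3(BJ)/def2-SVP in the gas phase.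

As for the level of theory, the barrier in electronic energy above the reactant at its lowest located minimum in the gas phase, always with the saddle point and the minima on both sides as optimised at B3LYP-D3(BJ)/def2-SVP, comes to 28.6 kcal/mol at B3LYP-D3(BJ)/def2-SVP, 29.6 kcal/mol at B3LYP/6-31G(d), 26.4 kcal/mol at B3LYP-D3(BJ)/6-31G(d), 27.4 kcal/mol at B3LYP-D3(BJ)/def2-TZVP and 34.3 kcal/mol at ωB97M-V/def2-TZVP. Each shift can also be read against the level of the geometries. Going from B3LYP-D3(BJ)/def2-SVP to B3LYP/6-31G(d)//B3LYP-D3(BJ)/def2-SVP, in electronic energy in the gas phase, moves the barrier, counted from the reactant at its lowest located minimum, by 1.0 kcal/mol, which counts as about the same. Next, going from B3LYP-D3(BJ)/def2-SVP to B3LYP-D3(BJ)/6-31G(d)//B3LYP-D3(BJ)/def2-SVP, in electronic energy in the gas phase, lowers the barrier, counted from the reactant at its lowest located minimum, by 2.2 kcal/mol. Then, going from B3LYP-D3(BJ)/def2-SVP to B3LYP-D3(BJ)/def2-TZVP//B3LYP-D3(BJ)/def2-SVP, in electronic energy in the gas phase, lowers the barrier, counted from the reactant at its lowest located minimum, by 1.2 kcal/mol.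

Continuum models of solvent come in last. Going from the gas phase to a conductor-like polarizable continuum model of acetonitrile at B3LYP-D3(BJ)/def2-SVP, in electronic energy, moves the barrier, counted from the reactant at its lowest located minimum, by 0.4 kcal/mol, which counts as about the same, and going from the gas phase to the SMD (solvation model based on density) continuum model of acetonitrile at B3LYP-D3(BJ)/def2-SVP, in electronic energy, moves the barrier, counted from the reactant at its lowest located minimum, by 0.2 kcal/mol, which counts as about the same. Likewise, going from the gas phase to a conductor-like polarizable continuum model of toluene at B3LYP-D3(BJ)/def2-SVP, in electronic energy, moves the barrier, counted from the reactant at its lowest located minimum, by 0.2 kcal/mol, which counts as about the same, and going from the gas phase to the SMD (solvation model based on density) continuum model of toluene at B3LYP-D3(BJ)/def2-SVP, in electronic energy, moves the barrier, counted from the reactant at its lowest located minimum, by 0.2 kcal/mol, which counts as about the same.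

And where does the step lead? The path ends with a -20.6 kcal/mol reaction energy in electronic energy between the minima at the two ends of the path at ωB97M-V/def2-TZVP//B3LYP-D3(BJ)/def2-SVP in the gas phase. The geometries' own level has a -21.7 kcal/mol reaction energy in electronic energy between the minima at the two ends of the path at B3LYP-D3(BJ)/def2-SVP in the gas phase. The two sides also show a -19.1 kcal/mol reaction energy in electronic energy between the separate, relaxed molecules of the two sides at ωB97M-V/def2-TZVP//B3LYP-D3(BJ)/def2-SVP in the gas phase. The blind forecast of -13.0 kcal/mol for the reaction energy in electronic energy between the separate, relaxed molecules of the two sides at ωB97M-V/def2-TZVP//B3LYP-D3(BJ)/def2-SVP in the gas phase lies 6.1 kcal/mol over the calculated value.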